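In `N[C@@H:7]([CH2:5]O)[CH2:9][O:3]O>>N[C@H:7]([O:3]O)[CH2:9][CH2:5]O` the carbon C7 bears an amino group and one hydrogen, and its two remaining bonds run to the methylene carbons C5 and C9. This step is classed by the bonds that change in it: a carbon-carbon bond forms, a carbon-oxygen bond forms, a carbon-carbon bond breaks and a carbon-oxygen bond breaks; the other members are steps that start from one molecule, taken from two public data sets and computed anew, that share this pattern. In the steps of one class the same bonds change and the same ones share an atom; the members have at most 10 non-hydrogen atoms. The reactant is a chain of three carbons with C7 in the middle, and C7 is a stereocentre. C5 carries a hydroxyl group. C9 carries O3, and O3 is bonded in turn to a second oxygen that bears a hydrogen; this end of the chain is a hydroperoxide. Two bonds break and two form, all among C5, C7, C9 and O3. C7-C5 breaks, detaching the hydroxymethyl group from C7, and C9-C5 forms, attaching that group to C9. C9-O3 breaks, detaching the hydroperoxy group from C9, and C7-O3 forms, attaching that group to C7. At the saddle point the reacting atoms make up a ring of four atoms, in the sequence C7, C5, C9, O3. The product carries the amino group and the hydroperoxy group on the one carbon C7, and a two-carbon arm from C7 through C9 to C5 ends in the hydroxyl group. One level throughout, B3LYP-D3(BJ)/def2-SVP, geometries and harmonic frequencies included; 298.15 K, an ideal gas at 1 atm; in this class one molecule passes through the saddle point; each barrier is taken from the minimum at the reactant end of the path. The Gibbs free energy of activation is the electronic barrier plus the changes in zero-point energy and thermal enthalpy, plus the entropy term, which is minus the temperature times the change in entropy. In free energy the barrier of this step reads 75.8 kcal/mol, in electronic energy 79.4 kcal/mol: they differ by the correction, -3.6 kcal/mol. A lone molecule gives up neither its translation nor much of its rotation on the way up, so the entropy term stays small: -0.1 kcal/mol. The class is counted over 92 steps: their median correction is -4.9 kcal/mol, and four in five of them fall between -6.5 kcal/mol and -2.4 kcal/mol; the step told here lies inside that range. With 4.9 kcal/mol taken off, the electronic barrier met the barrier in free energy within 2.5 kcal/mol in at least four of five counted steps; the same serves for a further step of the class. Applied here the rule yields 74.5 kcal/mol, the calculation 75.8 kcal/mol; that leaves 1.3 kcal/mol, which is inside the margin.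

How often such an estimate holds was counted on some computed cases of the class; for further cases it may hold less often.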